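Let us start with what stands on the board. The nitrone `C/[CH:2]=[N+:9](/C)[O-:3]` has a methyl group on C2 and another on N9, and O3 is its other end. Its partner in the ethyl member is `CC[CH:6]=[C:4](C)C`, with two methyl groups on C4 and the ethyl group on C6. The reaction as drawn is `C/[CH:2]=[N+:9](/C)[O-:3].CC[CH:6]=[C:4](C)C>>CC[C@@H:6]1[C@H:2](C)[N:9](C)[O:3][C:4]1(C)C`: C2-C6 forms, O3-C4 forms, and a ring of five atoms closes.

Now we make one change. In the other member the alkene is `C[C:4](C)=[CH:6]C(F)(F)F`: the trifluoromethyl group stands where the ethyl group stood. Both groups sit directly on C6, an atom that takes a new bond, and the nitrone and the two methyl groups on C4 stay as they are.

From these drawings the forecaster reasoned that the three alkyl groups of the ethyl partner would push density into the double bond. That should raise its empty orbital and leave a weak interaction with the filled orbital of the nitrone. The forecaster thought that the trifluoromethyl group would pull density out of the double bond and lower that orbital. It also expected the polarised bond to make C6 the more electrophilic carbon, right where C2 attacks, but that premise is probably mistaken: the trifluoromethyl group should make the far carbon, C4, the more electrophilic one. The forecaster concluded that the trifluoromethyl member would have the lower barrier, and it guessed a definite size for the gap.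

The level is ωB97M-V/def2-TZVP//B3LYP-D3(BJ)/def2-SVP in the gas phase, the energies are given in electronic energy and a barrier is counted from the separated molecules, unless something else is named. On the direction of the effect, the blind forecast that the trifluoromethyl member would have the lower barrier holds: the barrier in electronic energy above the separated molecules at ωB97M-V/def2-TZVP//B3LYP-D3(BJ)/def2-SVP in the gas phase for the trifluoromethyl member, 15.2 kcal/mol, is lower than that for the ethyl member, 18.2 kcal/mol. The blind forecast of 3.0 kcal/mol for the gap by which the trifluoromethyl member would lie below the other, both barriers taken in electronic energy above the separated molecules at ωB97M-V/def2-TZVP//B3LYP-D3(BJ)/def2-SVP in the gas phase, came out exactly right, which counts as a hit. In the calculation, the barrier in electronic energy above the separated molecules at ωB97M-V/def2-TZVP//B3LYP-D3(BJ)/def2-SVP in the gas phase of the ethyl member lies 3.0 kcal/mol above that of the trifluoromethyl member.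

Now we turn to the two transition states and take the new bonds one at a time. We begin at C6, the atom that carries the group. In the optimised structures, C2-C6 at the transition state of the ethyl member, 2.21 Å, is shorter than that bond at the transition state of the trifluoromethyl member, 2.26 Å. At the other alkene carbon we come to C4, where O3 arrives, and there O3-C4 at the transition state of the ethyl member, 2.16 Å, is longer than that bond at the transition state of the trifluoromethyl member, 2.08 Å.

We need a measure for the progress of each bond, and here bond orders are Wiberg bond orders in the IAO basis, at B3LYP-D3(BJ)/def2-SVP. On that footing, the two members are about the same in the share of its change in bond order that C2-C6 has made and the share of its change in bond order that O3-C4 has made, all at the transition state. O3-C4 and C2-C6 are about equally far along at the transition state of the trifluoromethyl member. For the position of the saddle point on the path, the transition state is early in both members.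

Where does the step end? The reaction energy in electronic energy between the separate, relaxed molecules of the two sides at ωB97M-V/def2-TZVP//B3LYP-D3(BJ)/def2-SVP in the gas phase for the trifluoromethyl member, -33.7 kcal/mol, is lower than that for the ethyl member, -32.2 kcal/mol. One more look at the barriers, at the level of the geometries: the barrier in electronic energy above the separated molecules at B3LYP-D3(BJ)/def2-SVP in the gas phase for the ethyl member, 12.2 kcal/mol, is higher than that for the trifluoromethyl member, 8.5 kcal/mol.

Does the O3-C4 distance go along with the barrier here?

In this pair the lower barrier in electronic energy above the separated molecules at ωB97M-V/def2-TZVP//B3LYP-D3(BJ)/def2-SVP in the gas phase goes with the shorter O3-C4 distance at the transition state.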